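`[H]/N=[C:5](\N)[O:9]N.C[CH:3]=[CH2:2]`

C5 of `[H]/N=[C:5](\N)[O:9]N` carries a double-bonded nitrogen with its hydrogen, an amino group and O9, and O9 carries another amino group. In propene, `C[CH:3]=[CH2:2]`, C3 carries a methyl group and one hydrogen, and C2 is the methylene end of the double bond. The product as drawn is `[H]/N=[C:5](\N)[CH2:2][C@H:3](C)[O:9]N`. This step is classed by the bonds that change in it: a carbon-carbon bond forms, a carbon-oxygen bond forms, a carbon-oxygen bond breaks and a carbon-carbon double bond becomes a single bond; the other members are steps that start from two molecules, taken from a public data set and computed anew, that share this pattern. For the class it counts which bonds change and which of them share an atom, nothing else in the molecules; no member has more than 10 non-hydrogen atoms. Neither partner carries a formal charge as drawn, and the two molecules become one with no atom lost. The step puts the two alkene carbons into the C5-O9 bond. Two bonds form and one breaks: C5-O9 breaks, C2-C5 forms between the methylene end and C5, and C3-O9 forms between the methyl-bearing carbon and the oxygen. C3-C2 drops to a single bond. At the saddle point the reacting atoms C2, C3, O9 and C5 form a ring of four atoms. In the product C5 bears C2 where it bore O9, and C3 bears O9 and has become a stereocentre, drawn with one defined configuration. Gas phase, electronic energies, barriers from the separated molecules; the geometries come from B3LYP-D3(BJ)/def2-SVP. From B3LYP/def2-SVP to B3LYP-D3(BJ)/def2-SVP this step's barrier goes from 61.9 kcal/mol to 55.9 kcal/mol: by -6.0 kcal/mol. Over 179 steps of the class, computed alike, that change has a median of -6.4 kcal/mol; its middle eight tenths run from -8.1 kcal/mol to -5.2 kcal/mol: this step lies inside that span. What carries over to a next step computed alike is the barrier at B3LYP/def2-SVP plus the class's median, with an allowance of 1.7 kcal/mol, as an estimate of the barrier at B3LYP-D3(BJ)/def2-SVP: eight of ten or more of the counted steps lay inside. With nothing added this step's barriers at B3LYP/def2-SVP and at B3LYP-D3(BJ)/def2-SVP lie 6.0 kcal/mol apart; the sum with the median, 55.5 kcal/mol, is 0.4 kcal/mol off, within the allowance. This step belongs to the 179 steps counted.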